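The bonds at stake can be read off the labels of `C[C:6]1=[CH:7][C@H:5](c2ncco2)[O:8]1>>C[C:6](/[CH:7]=[CH:5]\c1ncco1)=[O:8]`: O8-C5 breaks, O8-C6 rises to a double bond, C7-C5 rises to a double bond and C6-C7 drops to a single bond. The reactant is a four-membered ring. C6 carries a methyl group and C5 carries an oxazole ring. In the product an open chain runs from the ketone carbon C6 through C7 to C5, which keeps the oxazole ring. No bond of the oxazole ring or of the methyl group is among those that change. As drawn, from left to right, this step is a four-electron ring opening of a 2H-oxete.

How high is the saddle point between these two structures? What does that height become when the kind of energy changes, and when the level of theory changes? And where does the step end?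

The first question needs a convention for its energies. Unless something else is named, an energy here is an electronic energy at ωB97M-V/def2-TZVP on geometries from B3LYP-D3(BJ)/def2-SVP in the gas phase, and a barrier is counted from the reactant at its lowest located minimum. The calculation gives this step a 31.2 kcal/mol barrier in electronic energy above the reactant at its lowest located minimum at ωB97M-V/def2-TZVP//B3LYP-D3(BJ)/def2-SVP in the gas phase.

The same saddle point can be quoted in other kinds of energy, each correct in its own terms. Zero-point energy comes in next, and the step then has a 29.3 kcal/mol barrier in electronic energy with zero-point energy above the reactant at its lowest located minimum at ωB97M-V/def2-TZVP//B3LYP-D3(BJ)/def2-SVP in the gas phase. Going from electronic energy to electronic energy with zero-point energy at B3LYP-D3(BJ)/def2-SVP in the gas phase lowers the barrier, counted from the reactant at its lowest located minimum, by 1.9 kcal/mol. Enthalpy is the next kind, with a 29.3 kcal/mol barrier in enthalpy above the reactant at its lowest located minimum at ωB97M-V/def2-TZVP//B3LYP-D3(BJ)/def2-SVP in the gas phase. Free energy then brings a 29.5 kcal/mol barrier in free energy (harmonic, 1 atm) above the reactant at its lowest located minimum at ωB97M-V/def2-TZVP//B3LYP-D3(BJ)/def2-SVP in the gas phase. Going from electronic energy to free energy (harmonic, 1 atm) at B3LYP-D3(BJ)/def2-SVP in the gas phase lowers the barrier, counted from the reactant at its lowest located minimum, by 1.7 kcal/mol. The low modes offer a further choice, and their treatment after Grimme gives a 29.3 kcal/mol barrier in free energy (low modes after Grimme, 1 atm) above the reactant at its lowest located minimum at ωB97M-V/def2-TZVP//B3LYP-D3(BJ)/def2-SVP in the gas phase. Going from electronic energy to free energy (low modes after Grimme, 1 atm) at B3LYP-D3(BJ)/def2-SVP in the gas phase lowers the barrier, counted from the reactant at its lowest located minimum, by 1.9 kcal/mol. The standard state of the free energy of a dissolved species is the reference concentration at which that free energy is quoted. On that reference the harmonic treatment has a 29.5 kcal/mol barrier in free energy (harmonic, 1 M) above the reactant at its lowest located minimum at ωB97M-V/def2-TZVP//B3LYP-D3(BJ)/def2-SVP in the gas phase. The treatment after Grimme has a 29.3 kcal/mol barrier in free energy (low modes after Grimme, 1 M) above the reactant at its lowest located minimum at ωB97M-V/def2-TZVP//B3LYP-D3(BJ)/def2-SVP in the gas phase.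

The level of theory is the other thing that can change while the structures stay in place. On the geometries optimised at B3LYP-D3(BJ)/def2-SVP, the saddle point's and those of the minima on both sides, the barrier in electronic energy above the reactant at its lowest located minimum in the gas phase comes to 25.6 kcal/mol at B3LYP-D3(BJ)/def2-SVP, 25.0 kcal/mol at B3LYP-D3(BJ)/6-31G(d), 33.9 kcal/mol at M06-2X/def2-TZVP, 32.1 kcal/mol at ωB97X-D/def2-SVP and 31.2 kcal/mol at ωB97M-V/def2-TZVP. Each of these can also be set against the level that produced the geometries. Going from B3LYP-D3(BJ)/def2-SVP to B3LYP-D3(BJ)/6-31G(d)//B3LYP-D3(BJ)/def2-SVP, in electronic energy in the gas phase, moves the barrier, counted from the reactant at its lowest located minimum, by 0.6 kcal/mol, which counts as about the same. In the next comparison, going from B3LYP-D3(BJ)/def2-SVP to ωB97X-D/def2-SVP//B3LYP-D3(BJ)/def2-SVP, in electronic energy in the gas phase, raises the barrier, counted from the reactant at its lowest located minimum, by 6.4 kcal/mol. The last comparison is this one: going from B3LYP-D3(BJ)/def2-SVP to M06-2X/def2-TZVP//B3LYP-D3(BJ)/def2-SVP, in electronic energy in the gas phase, raises the barrier, counted from the reactant at its lowest located minimum, by 8.3 kcal/mol.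

The step ends at the open-chain ketone. It has a reaction energy of -29.3 kcal/mol in electronic energy between the minima at the two ends of the path at B3LYP-D3(BJ)/def2-SVP in the gas phase. It also has a reaction energy of -22.9 kcal/mol in electronic energy between the minima at the two ends of the path at ωB97M-V/def2-TZVP//B3LYP-D3(BJ)/def2-SVP in the gas phase.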